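On the left of `C[C:3](N)=[CH2:9].C[NH:8][CH:1]=O>>C[C:3](N)([CH:1]=O)[CH2:9][NH:8]C`, C3 carries a methyl group and an amino group and is doubly bonded to the methylene end C9, while N8 of the amide carries a methyl group and a hydrogen and is joined to C1, the formyl carbon with its hydrogen and its oxygen. A class here gathers steps in which the same bonds change; in this step a carbon-carbon bond forms, a carbon-nitrogen bond forms, a carbon-nitrogen bond breaks and a carbon-carbon double bond becomes a single bond; its fellow members are steps that start from two molecules, from a public data set, recomputed here. Of a structure only the changing bonds, and which of them have an atom in common, decide on membership; 10 non-hydrogen atoms is the largest member's size. The alkene is an enamine: its amino nitrogen stands directly on C3, and C9 bears two hydrogens and no other group. The amide is a formamide with one methyl group on its nitrogen. The amide is cut at N8-C1, which breaks, and its two fragments are delivered to the two alkene carbons: C1 bonds to C3 in a new bond, and N8 bonds to C9 in a new bond. C3-C9 drops to a single bond. At the saddle point the reacting atoms C1, C3, C9 and N8 form a ring of four atoms. In the product C3 bears the methyl group, the amino group, the formyl carbon C1 and C9, while C9 is a methylene group bearing the amine nitrogen N8. On geometries from B3LYP-D3(BJ)/def2-SVP throughout: electronic energies in the gas phase, with barriers from the separated molecules. This step's barrier is 59.8 kcal/mol at B3LYP-D3(BJ)/def2-SVP and 62.9 kcal/mol at ωB97M-V/def2-TZVP: it moves by +3.1 kcal/mol. Eight of ten of the 217 steps of its class computed alike show a move between +2.1 kcal/mol and +5.5 kcal/mol, with a median of +3.7 kcal/mol: this step lies inside that span. For a next step of this class computed alike, add the class's median to its barrier at B3LYP-D3(BJ)/def2-SVP and allow 1.8 kcal/mol either way for the barrier at ωB97M-V/def2-TZVP: of the steps counted, eight of ten or more bear that out. For this step the sum of 59.8 kcal/mol and the median is 63.5 kcal/mol; the barrier at ωB97M-V/def2-TZVP is 62.9 kcal/mol, 0.6 kcal/mol away, within the allowance; without the median the distance is 3.1 kcal/mol. This step belongs to the 217 steps counted.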